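`c1cncc([N+:5]#[C-:6])c1.C[c:10]1[n:4][n:11][c:1](C)[n:3][n:7]1`

The bonds to make are C6-C10 and C6-C1, and the reaction as drawn is `c1cncc([N+:5]#[C-:6])c1.C[c:10]1[n:4][n:11][c:1](C)[n:3][n:7]1>>C[C@@:10]12/[C:6](=[N:5]\c3cccnc3)[C@@:1](C)([N:11]=[N:4]1)[N:3]=[N:7]2`. As drawn, from left to right, this step is a [4+1] cycloaddition of an isocyanide to a 1,2,4,5-tetrazine. Nothing has to break outright in the drawing: every atom of the ring in `Cc1nnc(C)nn1` keeps both of its ring neighbours, and what changes is how those ring bonds are drawn.

Read that six-membered ring atom by atom: C10, N4, N11, C1, N3, N7. C10 and C1 each carry a methyl group and stand opposite each other. C6, the terminal carbon of `[C-:6]#[N+:5]c1cccnc1`, has to reach both of them. C6 carries the formal negative charge in the isocyanide and N5 the formal positive one; the product has neither. N7-N3 rises to a double bond, and so does N11-N4. C10-N7, C10-N4, N3-C1 and C1-N11 each drop to a single bond. C6-N5 starts as a triple bond and is drawn double in `C[C@]12N=N[C@](C)(N=N1)C2=Nc1cccnc1`, with the pyridine ring still on N5. C10 and C1 end up as bridgehead carbons, with C6 as the one-atom bridge between them.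

For someone planning to try this, the open questions are plain ones. How high is the barrier to bringing C6 onto the ring? How far does that figure move when the level changes on the same structures? And where does the product side lie against the starting materials?

The saddle point and the minima on both sides were optimised at B3LYP-D3(BJ)/def2-SVP; every other level here is a single point on those structures. The level is B3LYP-D3(BJ)/def2-SVP in the gas phase and the energies are given in electronic energy, unless something else is named; a barrier is counted from the separated molecules. Now the barrier itself, level by level. Keeping the structures of the saddle point and of the minima on both sides as B3LYP-D3(BJ)/def2-SVP gave them, the barrier in electronic energy above the separated molecules in the gas phase is 14.0 kcal/mol at B3LYP-D3(BJ)/def2-SVP, 18.5 kcal/mol at B3LYP/6-31G(d), 13.1 kcal/mol at B3LYP-D3(BJ)/6-31G(d), 15.2 kcal/mol at M06-2X/6-31G(d), 18.2 kcal/mol at M06-2X/def2-TZVP and 11.0 kcal/mol at PBE0-D3(BJ)/def2-TZVP.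

Next comes the balance between the two sides of the equation. For the separated starting materials and the bridged product, the calculation has a reaction energy in electronic energy between the separate, relaxed molecules of the two sides at B3LYP-D3(BJ)/def2-SVP in the gas phase that comes to -8.2 kcal/mol. The single points on the same structures begin with a reaction energy in electronic energy between the separate, relaxed molecules of the two sides at B3LYP/6-31G(d)//B3LYP-D3(BJ)/def2-SVP in the gas phase that comes to -2.0 kcal/mol. Beside it stands a reaction energy in electronic energy between the separate, relaxed molecules of the two sides at B3LYP-D3(BJ)/6-31G(d)//B3LYP-D3(BJ)/def2-SVP in the gas phase that comes to -10.2 kcal/mol. Then come a reaction energy in electronic energy between the separate, relaxed molecules of the two sides at M06-2X/6-31G(d)//B3LYP-D3(BJ)/def2-SVP in the gas phase that comes to -9.5 kcal/mol and a reaction energy in electronic energy between the separate, relaxed molecules of the two sides at M06-2X/def2-TZVP//B3LYP-D3(BJ)/def2-SVP in the gas phase that comes to -5.2 kcal/mol. The list closes with a reaction energy in electronic energy between the separate, relaxed molecules of the two sides at PBE0-D3(BJ)/def2-TZVP//B3LYP-D3(BJ)/def2-SVP in the gas phase that comes to -15.5 kcal/mol.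

Back to the barrier, with each single point placed beside the level of the geometry, in the same order as before. Starting at the top of the list, set against B3LYP-D3(BJ)/def2-SVP, B3LYP/6-31G(d)//B3LYP-D3(BJ)/def2-SVP raises the barrier, counted from the separated molecules, by 4.5 kcal/mol, both in electronic energy in the gas phase. Next in line, set against B3LYP-D3(BJ)/def2-SVP, B3LYP-D3(BJ)/6-31G(d)//B3LYP-D3(BJ)/def2-SVP moves the barrier, counted from the separated molecules, by 0.9 kcal/mol, which counts as about the same, both in electronic energy in the gas phase. For the third single point, set against B3LYP-D3(BJ)/def2-SVP, M06-2X/6-31G(d)//B3LYP-D3(BJ)/def2-SVP raises the barrier, counted from the separated molecules, by 1.2 kcal/mol, both in electronic energy in the gas phase. For the fourth, set against B3LYP-D3(BJ)/def2-SVP, M06-2X/def2-TZVP//B3LYP-D3(BJ)/def2-SVP raises the barrier, counted from the separated molecules, by 4.2 kcal/mol, both in electronic energy in the gas phase. And for the fifth, set against B3LYP-D3(BJ)/def2-SVP, PBE0-D3(BJ)/def2-TZVP//B3LYP-D3(BJ)/def2-SVP lowers the barrier, counted from the separated molecules, by 3.0 kcal/mol, both in electronic energy in the gas phase.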